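How high is the barrier of this step, and can you read it from a drawing? Let us begin with the drawing itself.

`[RhH2+:1]<-1<-2(<-[P:5](c3c([P:2]1(C)C)cccc3)(C)C)(<-[CH:3](=[CH2:6]2)[C@@](CCC=C(C)C)(C)/C=C/c1ccc2oc([nH]c2c1)=S)<-[OH]C>>[RhH+:1]<-1(<-[P:2](C)(C)c2ccccc2[P:5]1(C)C)([C@H:3]([C@@](CCC=C(C)C)(C)/C=C/c1cc2[nH]c(oc2cc1)=S)[CH3:6])<-[OH]C`

What kind of step do you see here? In kind, the step is an insertion of an alkene into one rhodium-hydrogen bond of a cationic dihydride. Look first at the metal. What sits on it? In the starting complex Rh1 holds bis(dimethylphosphino)benzene and methanol. Alongside these two ligands, Rh1 holds H1 and, side-on, the alkene C3-C6. C6 is a terminal methylene, while C3 carries a fully substituted carbon. That carbon bears a methyl group, a chain ending in a dimethyl alkene, and a vinyl arm leading to a benzene ring fused to a ring with oxygen, nitrogen and a thione sulfur.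

Behind coordinates and energies stands a neural network potential, OrbMol v2. Which atoms move? C6-H1 forms, and Rh1-H1 and Rh1-C6 pass into an agostic contact. C3 stays on the metal and ends as an alkyl carbon.

Now, what does the drawing leave open? Does the alkene have to turn first? At the start the alkene is already lined up with the bond from Rh1 to H1. Does the final form keep any hold on H1? Though it is not drawn, at the end H1 and C6 are still held by Rh1, an agostic contact. How many ligand arrangements enter the calculation? One arrangement of the ligands was computed.

Follow the shape through the three points. Rh1-H1 moves from 1.58 Å through 1.61 Å at the saddle point to 1.86 Å. Rh1-C6 goes from 2.25 Å before the step to 2.23 Å at the saddle point and to 2.33 Å after the step. The angle Rh1-H1-C6 passes from 71° before the step to about 90° at the transition state and to 98° after the step. C3-C6 passes from 1.38 Å through 1.42 Å at the saddle point to 1.50 Å. Rh1-C3 goes from 2.18 Å at the transition state to 2.08 Å after the step. Rh1-P5 moves from 2.37 Å through 2.32 Å at the saddle to 2.23 Å, and Rh1-P2 runs from 2.25 Å before the step to 2.30 Å at the saddle point and to 2.35 Å after the step. No length is given for C6-H1 at the saddle, where the method is less sure. After the step C6-H1 comes to 1.18 Å.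

What stands behind the energies? OrbMol v2 was fitted to ωB97M-V/def2-TZVPD, and a small network trained at that level on like steps corrected the electronic energies. The whole carries one positive charge in all, and the counterion was left out. Electronic energies hold no zero-point energy, while a hydrogen moves in this step. The measure is gas-phase electronic energy, from the starting form. The answer to our opening question is a saddle point 3.4 kcal/mol above the start. One initial conformer lies behind the barrier. Counted from the start, the final form is 2.9 kcal/mol lower, which leaves 6.3 kcal/mol for the reverse step.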